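`C/[N:8]=[N+:9](\C)[N-:6]C(=O)C(F)(F)F.CC[C:5]#[CH:1]>>CC[C:5]1=[CH:1][N:8](C)[N:9](C)[N:6]1C(=O)C(F)(F)F`

`COC(=O)[N-:6]/[N+:9](C)=[N:8]/C.CC[C:5]#[CH:1]>>CC[C:5]1=[CH:1][N:8](C)[N:9](C)[N:6]1C(=O)OC`

One class holds both reactions shown: taken from left to right as drawn, either one is a 1,3-dipolar cycloaddition of an azimine to an alkyne.

Same in both members: the alkyne, with hydrogen on C1 and an ethyl group on C5, and the azimine chain N8, N9, N6, with one methyl group on N8 and one on N9. Left-hand side of each reaction: two separate molecules, that alkyne and an azimine. N8 is doubly bonded to N9, N9 carries the formal plus charge and N6 the formal minus charge. Right-hand side: one molecule, with a ring of five atoms running C1, C5, N6, N9, N8 and closing on C1, and with no formal charges. New on the right-hand side, for both members: N8-C1 and N6-C5, so the two ends of the azimine chain are bonded to the two alkyne carbons. C1-C5 is triple on the left-hand side and double on the right-hand side, and N8-N9 drops to a single bond. No two atoms lose their connection, so nothing breaks as drawn.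

The one change between the members is the group on N6: a carbonyl carbon bearing a trifluoromethyl group in the trifluoroacetyl member, a carbonyl carbon bearing a methoxy group in the methoxycarbonyl member. On both sides of both reactions that carbonyl carbon is bonded directly to N6, an atom whose bonds change: the charged chain end on the left-hand side, the ring atom bonded to C5 on the right-hand side. The atoms that differ are attached to the carbonyl carbon, which is next to N6.

The structures of reactants and products were optimised once, in the gas phase, and both media use them; the reaction energies compared are electronic ones, from the single level B3LYP-D3(BJ)/def2-SVP; lower means more negative or less positive, and a lower member is named only where the two differ by more than 1.0 kcal/mol; either member's reaction energy is a difference between the separate, relaxed molecules of the two sides: right-hand side less left-hand side. For the reaction energy in the gas phase the calculation returns -65.9 kcal/mol for the trifluoroacetyl member and -64.8 kcal/mol for the methoxycarbonyl member, so that the trifluoroacetyl member lies 1.1 kcal/mol lower. In a conductor-like polarizable continuum model of acetonitrile the trifluoroacetyl member shows a reaction energy of -56.2 kcal/mol, the methoxycarbonyl member one of -57.1 kcal/mol: too close to call, the difference being 0.9 kcal/mol. The difference, the methoxycarbonyl member's reaction energy less the trifluoroacetyl member's, is itself a reaction energy: that of a formal exchange, the methoxycarbonyl member's reaction run forwards and the trifluoroacetyl member's run backwards. As the medium changes, the trifluoroacetyl member's reaction energy shifts by +9.7 kcal/mol, the methoxycarbonyl member's by +7.7 kcal/mol; with its sign, the difference is +1.1 kcal/mol before and -0.9 kcal/mol after the change, 2.0 kcal/mol apart. In this class, where 570 pairs of 377 reactions are counted, a reaction energy shifts by 6.7 kcal/mol in the median, a difference by 1.4 kcal/mol (sizes only); eight in ten differences change by 3.1 kcal/mol at most; ranking is possible in the gas phase for 447 pairs: in the conductor-like model of acetonitrile the ranking comes out the same in 399, opposite in 4, too close to call in 44; that count includes this pair. For a pair of the class that was not counted, take the difference in the conductor-like model of acetonitrile to be its value in the gas phase: within 3.1 kcal/mol of that value eight times out of ten; of the 447 ranked pairs the ranking survives in 399; single reaction energies are shifted at least twice as much, 6.7 kcal/mol against 1.4 kcal/mol in the median; whether the continuum model is right in itself, these counts do not say. For this pair the rule is off by 2.0 kcal/mol, a miss within the 3.1 kcal/mol that covers eight pairs in ten; in the gas phase the lower reaction energy belongs to the trifluoroacetyl member; in the conductor-like model of acetonitrile the call is too close.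

How often such an estimate holds was counted on some computed cases of the class; for further cases it may hold less often.

On the same geometries the more reliable ωB97M-V/def2-TZVP gives gas-phase reaction energies of -62.7 kcal/mol for the trifluoroacetyl member and -62.8 kcal/mol for the methoxycarbonyl member. By those values the two reaction energies are too close to rank. In acetonitrile, by the same solvent shifts as above, they become -53.0 kcal/mol for the trifluoroacetyl member and -55.1 kcal/mol for the methoxycarbonyl member, so there the methoxycarbonyl member has the lower reaction energy.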